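`C=[C:1](/[N:6]=[N:4]/C)[CH:2]=O`

Three groups sit on C1: a methylene end joined by a double bond, the formyl group through its carbon C2, and the azo unit through N6. Next door, N6 is double-bonded to N4, and N4 carries a methyl group. N6 bears no further group. C2 holds one hydrogen and its double bond to oxygen. The reaction as drawn is `C=[C:1](/[N:6]=[N:4]/C)[CH:2]=O>>C=[C:1]=[N:6][N:4](C)[CH:2]=O`.

Which bonds have to change? That can be read from the two sides. C2-N4 forms and C1-C2 breaks, so the formyl group passes from C1 to N4. C1-N6 rises to a double bond and N6-N4 drops to a single bond. On the right-hand side two cumulated double bonds run from the methylene carbon through C1 to N6, and N4 carries both the methyl group and the formyl group. Neither side has a ring as drawn. The reacting atoms C1, N6, N4 and C2 form a ring of four atoms at the transition state.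

What should happen in that ring? The forecaster reasoned that the lone pair of N4 would attack the carbonyl carbon C2, with the formyl oxygen accepting charge. It reasoned that the new bond to N4 should develop first and that C1-C2 should lengthen and release only after that. The forecaster expected one transition state and no discrete intermediate. It thought that the lone pair would have to reach around into the four-membered arrangement, and that the reactant would lose its conjugation; both costs should go into the barrier. The forecaster expected a central transition state, with C2-N4 advanced and C1-C2 partly stretched.

What is there to look at along the path? Energies are given in electronic energy at B3LYP-D3(BJ)/def2-SVP in the gas phase, unless something else is named, and a barrier is counted from the minimum at the reactant end of the path. Bond orders are Wiberg bond orders in the IAO basis. Watch the distance across the ring from C2 to N4, and the length of C1-C2 beside it. In the calculation, at 24% of the stretch of the path in which the bonds change the electronic energy at B3LYP-D3(BJ)/def2-SVP in the gas phase is 19.0 kcal/mol above the minimum at the reactant end of the path, with C2-N4 at 2.15 Å (bond order 0.14), C1-C2 at 1.55 Å (0.92).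

Where does the transition state lie? The transition state lies at 69% of the stretch of the path in which the bonds change. For its position on the path, the blind forecast that the transition state would be central holds: judged by how far the bond changes have come, the transition state is central.

How high is that point? The computed climb to it comes out as a 45.3 kcal/mol barrier in electronic energy above the minimum at the reactant end of the path at B3LYP-D3(BJ)/def2-SVP in the gas phase, set beside a 49.0 kcal/mol barrier in electronic energy above the minimum at the reactant end of the path at ωB97M-V/def2-TZVP//B3LYP-D3(BJ)/def2-SVP in the gas phase. The blind forecast of 33.0 kcal/mol for the barrier in electronic energy above the minimum at the reactant end of the path at B3LYP-D3(BJ)/def2-SVP in the gas phase came out 12.3 kcal/mol too low.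

Does the path pause anywhere on the way, or does it pass straight through? The blind forecast that the path would run in one stage holds: the path runs in one stage.

Do the two bonds change together, or one after the other? C2-N4 is half changed at 59% of the stretch of the path in which the bonds change, and C1-C2 is half changed at 70% of that stretch. On the sequence, the blind forecast that C2-N4 would change before C1-C2 along the path has the numbers leaning its way: they put C2-N4 ahead, though not by enough on every measure for a firm call.

Beyond the saddle point, the same two lengths remain to be read. The path in the calculation shows that at 99% of the stretch of the path in which the bonds change the electronic energy at B3LYP-D3(BJ)/def2-SVP in the gas phase is 15.5 kcal/mol above the minimum at the reactant end of the path, with C2-N4 at 1.41 Å (bond order 1.07), C1-C2 at 2.40 Å (0.04). The point at 99% of that stretch is not the path's end: its energy stands 21.7 kcal/mol above the minimum at the product end of the path. The calculation gives a -6.2 kcal/mol reaction energy in electronic energy between the minima at the two ends of the path at B3LYP-D3(BJ)/def2-SVP in the gas phase.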